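The trifluoromethoxy member: `[CH:3]#[N+:9][CH2-:7].FC(F)(F)OC[C:4]#[CH:1]>>FC(F)(F)OC[C:4]1=[CH:1][CH2:7][N:9]=[CH:3]1`. The (methoxycarbonyl)methyl member: `[CH:3]#[N+:9][CH2-:7].COC(=O)CC[C:4]#[CH:1]>>COC(=O)CC[C:4]1=[CH:1][CH2:7][N:9]=[CH:3]1`.

One class holds both reactions shown: taken from left to right as drawn, either one is a 1,3-dipolar cycloaddition of a nitrile ylide to an alkyne.

One change separates the two: the group on the methylene carbon bonded to C4 is trifluoromethoxy in the trifluoromethoxy member and (methoxycarbonyl)methyl in the (methoxycarbonyl)methyl member. The left-hand side of each has two molecules, the same nitrile ylide and a terminal alkyne. In the ylide, N9 carries a formal plus charge, triple-bonded to C3 and single-bonded to C7, a methylene carbon with a formal minus charge. The alkyne has its triple bond between C4 and C1, with hydrogen on C1 and the chain on C4. The right-hand side of each is one molecule with no formal charges, built on a five-membered ring of C4, C1, C7, N9 and C3. New in both: C3-C4 forms and C7-C1 forms. No bond is gone outright as drawn; C4-C1 is a double bond in the ring, and the ylide's triple bond is a double bond there as well. The changed group stands on none of the atoms whose bonds change. On both sides, the methylene carbon lies between it and C4.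

The structures of reactants and products were optimised once, at B3LYP-D3(BJ)/def2-SVP, and their harmonic frequencies come from that level too; the level B3LYP-D3(BJ)/def2-SVP and the gas phase are common to the four reaction energies; either member's reaction energy is a difference between the separate, relaxed molecules of the two sides: right-hand side less left-hand side; lower means further towards the negative; at 1.0 kcal/mol or less apart, two reaction energies are too close to call; the conditions behind a free energy are an ideal gas at 1 atm for each molecule, and 298.15 K; both reactions join two molecules into one; the entropy lost with the free motion of two molecules enters only the free energy, with a plus sign.

The trifluoromethoxy member has a reaction energy of -95.1 kcal/mol in electronic energy, the (methoxycarbonyl)methyl member one of -92.6 kcal/mol: a difference of 2.5 kcal/mol, and the trifluoromethoxy member lies lower.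

The trifluoromethoxy member's reaction energy in free energy amounts to -76.4 kcal/mol, the (methoxycarbonyl)methyl member's to -73.0 kcal/mol; the difference comes to 3.4 kcal/mol, and the lower value belongs to the trifluoromethoxy member.

Run the (methoxycarbonyl)methyl member's reaction forwards and the trifluoromethoxy member's backwards, on paper: the energy of that exchange is the (methoxycarbonyl)methyl member's reaction energy less the trifluoromethoxy member's.

The step from electronic energy to free energy changes the reaction energy of the trifluoromethoxy member by +18.7 kcal/mol and that of the (methoxycarbonyl)methyl member by +19.6 kcal/mol; with its sign, the difference is +2.5 kcal/mol before and +3.4 kcal/mol after the change, 0.9 kcal/mol apart.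

For 175 pairs from 187 reactions of the class, 0.4 kcal/mol is the median size of a difference's change, 19.3 kcal/mol that of a reaction energy's shift; in eight pairs out of ten the change is 0.8 kcal/mol or less; 99 pairs can be ranked in electronic energy, and in free energy the ranking is unchanged in 82, reversed in none and lost, as too close, in 17; this pair is part of that count.

In the case of one more pair from this class, no correction is applied: the difference in electronic energy is taken over in free energy, and eight times out of ten that misses by 0.8 kcal/mol or less; the lower member stays the lower in 82 of 99 pairs that can be ranked; single reaction energies are shifted at least twice as much, 19.3 kcal/mol against 0.4 kcal/mol in the median; agreement between the two settings is counted; the accuracy of the harmonic treatment is a separate matter.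

Held against that rule, this pair's difference changes by 0.9 kcal/mol, outside the rule's 0.8 kcal/mol; in electronic energy as in free energy, the lower reaction energy belongs to the trifluoromethoxy member.

How often such an estimate holds was counted on some computed cases of the class; for further cases it may hold less often.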